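A: In `O=[N+]([O-])c1cccc([C@:9]23[CH:5]=[CH:4][C@H:7]([CH:6]=[CH:1]2)[CH2:3][CH2:8]3)c1>>O=[N+]([O-])c1cccc(-[c:9]2[cH:5][cH:4][cH:7][cH:6][cH:1]2)c1.[CH2:3]=[CH2:8]` the bonds to settle are C9-C8 and C7-C3, and both break. No new connection between atoms forms; every other change is a change of bond order.

B: What are C9 and C7 in the reactant?

A: They are the two bridgeheads of a bicyclic cage. Three bridges of two carbons each join them: C5 and C4, C1 and C6, C8 and C3. C9 carries the nitrophenyl group, and C7 carries a hydrogen.

B: Which bridges hold double bonds as drawn?

A: C5-C4 and C6-C1 are double bonds in the reactant, and C3-C8 is single.

B: So which bridge leaves?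

A: The saturated one. C9-C8 and C7-C3 are its two links to the rest of the cage. With both cut, C3-C8 rises to a double bond, and the two carbons go off as ethylene, `C=C`.

B: And the ring left behind?

A: C9, C5, C4, C7, C6 and C1 make up a six-membered ring in the reactant, and that ring stays. C9-C5, C9-C1, C4-C7 and C7-C6 are drawn single in the reactant, and each gains double-bond character. C5-C4 and C6-C1 give up double-bond character in the same step. The ring comes out as a phenyl ring, and the product is the nitrobiphenyl `O=[N+]([O-])c1cccc(-c2ccccc2)c1`.

B: Does the nitrophenyl group take part in any of this?

A: None of its atoms carries a label; it rides along on C9.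

B: How high is the barrier between this cage and the two products?

A: Each number in a solvent rests on single points at the gas-phase geometries, in electronic energy at B3LYP-D3(BJ)/def2-SVP, and is set against the gas phase; the barrier is counted from the minimum at the reactant end of the path; up to 0.5 kcal/mol counts as about the same. For this step the calculation gives a barrier of 25.7 kcal/mol in the gas phase.

B: The conductor-like model lowers the barrier by 0.5 kcal/mol in acetonitrile and lowers it by 0.3 kcal/mol in toluene: both count as about the same as in the gas phase.

A: SMD leaves the barrier unchanged to the tenth of a kcal/mol in acetonitrile and raises it by 0.3 kcal/mol in toluene: both count as about the same as in the gas phase.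

B: The two continuum models part most for toluene: SMD gives a barrier 0.6 kcal/mol higher than the conductor-like model.

A: The charges are IAO charges.

B: The labelled atoms are the six ring carbons C9, C5, C4, C7, C6 and C1 and the bridge carbons C3 and C8: at them C9-C8 and C7-C3 break, C3-C8 rises to a double bond, C9-C5, C9-C1, C4-C7 and C7-C6 gain double-bond character, and C5-C4 and C6-C1 give up double-bond character.

A: Signs aside, the labelled atoms bear about as much charge at the transition state as at the reactant end of the path. Of every 100 steps computed alike whose labelled atoms bear about as much charge, signs aside, at the transition state, acetonitrile in the conductor-like model lowers the barrier in 47, leaves it about the same in 35 and raises it in 18: this step is one of the 35 with about the same barrier; in SMD acetonitrile leaves this step's barrier about the same. B3LYP-D3(BJ)/def2-SVP puts this step's gas-phase barrier too low: on the same geometries ωB97M-V/def2-TZVP gives 32.9 kcal/mol.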